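`CC(=O)OC[C:3]#[N+:1][CH-:6]/[CH:8]=[N:7]/C`

An acetoxymethyl group sits on C3 and a methyl group sits on N7 in `CC(=O)OC[C:3]#[N+:1][CH-:6]/[CH:8]=[N:7]/C>>CC(=O)OC[c:3]1[n:7](C)[cH:8][cH:6][n:1]1`. Read along the chain, the reacting atoms run C3, N1, C6, C8, N7. C3 is joined to N1 by a triple bond, N1 carries the formal positive charge, C6 carries the formal negative charge and one hydrogen, and C8 bears one hydrogen and is double-bonded to N7. The ester group stands on the methylene attached to C3, outside the reacting chain. The step drawn here, read from left to right, is a ring closure of a C-imidoyl nitrile ylide to an imidazole.

The drawing says which bonds are involved. C3-N7 forms and joins the two ends of the chain. C3-N1 drops from a triple to a double bond, C8-N7 drops to a single bond, and C6-C8 gains double-bond character. The product as drawn is a five-membered ring carrying no formal charge, with the methyl group on N7 and the acetoxymethyl group on C3.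

The saddle point and the minima on both sides were optimised at B3LYP-D3(BJ)/def2-SVP, and every other level here is a single point on those geometries. How high is the barrier to closing C3-N7? How much energy separates the two ends of the step? And how far do these two numbers differ from one level to another on the same structures?

Energies are given in electronic energy at B3LYP-D3(BJ)/def2-SVP in the gas phase and a barrier is counted from the reactant at its lowest located minimum, unless something else is named. For the closure of C3-N7, the calculation gives a barrier of 3.3 kcal/mol at B3LYP-D3(BJ)/def2-SVP in the gas phase, in electronic energy, above the reactant at its lowest located minimum. The two ends of the step are separated by a -58.8 kcal/mol reaction energy at B3LYP-D3(BJ)/def2-SVP in the gas phase, in electronic energy, between the reactant and the product, each at its lowest located minimum.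

Another basis set comes next, and on those geometries the calculation yields a barrier of 4.2 kcal/mol at B3LYP-D3(BJ)/6-31G(d)//B3LYP-D3(BJ)/def2-SVP in the gas phase, in electronic energy, above the reactant at its lowest located minimum. On the same geometries comes a -57.2 kcal/mol reaction energy at B3LYP-D3(BJ)/6-31G(d)//B3LYP-D3(BJ)/def2-SVP in the gas phase, in electronic energy, between the reactant and the product, each at its lowest located minimum. Going from B3LYP-D3(BJ)/def2-SVP to B3LYP-D3(BJ)/6-31G(d)//B3LYP-D3(BJ)/def2-SVP, in electronic energy in the gas phase, moves the barrier, counted from the reactant at its lowest located minimum, by 0.9 kcal/mol: the two values count as about the same.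

A third basis set follows, with a barrier of 5.0 kcal/mol at B3LYP-D3(BJ)/def2-TZVP//B3LYP-D3(BJ)/def2-SVP in the gas phase, in electronic energy, above the reactant at its lowest located minimum. Its reaction energy is a -54.7 kcal/mol reaction energy at B3LYP-D3(BJ)/def2-TZVP//B3LYP-D3(BJ)/def2-SVP in the gas phase, in electronic energy, between the reactant and the product, each at its lowest located minimum. Going from B3LYP-D3(BJ)/def2-SVP to B3LYP-D3(BJ)/def2-TZVP//B3LYP-D3(BJ)/def2-SVP, in electronic energy in the gas phase, raises the barrier, counted from the reactant at its lowest located minimum, by 1.7 kcal/mol.

A change of functional on that basis set comes after these, and the calculation arrives at a barrier of 5.0 kcal/mol at PBE0-D3(BJ)/def2-TZVP//B3LYP-D3(BJ)/def2-SVP in the gas phase, in electronic energy, above the reactant at its lowest located minimum. The two ends of the step here stand at a -62.6 kcal/mol reaction energy at PBE0-D3(BJ)/def2-TZVP//B3LYP-D3(BJ)/def2-SVP in the gas phase, in electronic energy, between the reactant and the product, each at its lowest located minimum. Going from B3LYP-D3(BJ)/def2-SVP to PBE0-D3(BJ)/def2-TZVP//B3LYP-D3(BJ)/def2-SVP, in electronic energy in the gas phase, raises the barrier, counted from the reactant at its lowest located minimum, by 1.7 kcal/mol.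

The series closes with a level that differs from the geometry's in functional and basis set at once, and on those geometries the calculation returns a barrier of 4.3 kcal/mol at ωB97X-D/6-311+G(d,p)//B3LYP-D3(BJ)/def2-SVP in the gas phase, in electronic energy, above the reactant at its lowest located minimum. Beside it stands a -63.8 kcal/mol reaction energy at ωB97X-D/6-311+G(d,p)//B3LYP-D3(BJ)/def2-SVP in the gas phase, in electronic energy, between the reactant and the product, each at its lowest located minimum. Going from B3LYP-D3(BJ)/def2-SVP to ωB97X-D/6-311+G(d,p)//B3LYP-D3(BJ)/def2-SVP, in electronic energy in the gas phase, moves the barrier, counted from the reactant at its lowest located minimum, by 1.0 kcal/mol: the two values count as about the same.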